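`CC(=O)[N-:5]/[N+:9](C)=[N:3]/C.CO/[CH:1]=[CH:2]/C`

An acetyl group sits on N5 of `CC(=O)[N-:5]/[N+:9](C)=[N:3]/C`, a methyl group on N9 and another on N3; in `CO/[CH:1]=[CH:2]/C`, a methoxy group sits on C1 and a methyl group on C2, and each of these two carbons carries one hydrogen. The product as drawn is `CO[C@@H:1]1[N:5](C(C)=O)[N:9](C)[N:3](C)[C@H:2]1C`. The step drawn here, read from left to right, is a 1,3-dipolar cycloaddition of an azimine to an alkene. In the azimine, N9 stands between N5 and N3, with a formal negative charge on N5, a formal positive charge on N9 and a double bond drawn between N9 and N3. The alkene is drawn with its methoxy and methyl groups trans across C2-C1. Two bonds form: N3-C2 joins the nitrogen bearing a methyl group to the carbon bearing a methyl group, and N5-C1 joins the acetyl-bearing nitrogen to the methoxy-bearing carbon. N3-N9 drops to a single bond, and C2-C1 drops to a single bond. The new ring has five members, three nitrogens and two carbons, and carries no formal charge; C1 and C2 are stereocentres in the product. Every structure stays as optimised in the gas phase; a solvent model changes the energy alone; barriers are told in electronic energy, at B3LYP-D3(BJ)/def2-SVP; every barrier is taken from the separated molecules. This step's barrier stands at 4.0 kcal/mol in a conductor-like polarizable continuum model of acetonitrile and at 3.5 kcal/mol in the SMD (solvation model based on density) continuum model of acetonitrile; the shift with the change of model is -0.5 kcal/mol. Across the 224 steps counted in this class, the shift of the barrier has -0.7 kcal/mol as its median and -1.2 kcal/mol to -0.3 kcal/mol as the span of eight in ten; this step, itself counted, lies within that span. If a further step of this class is in question, the barrier in the SMD model of acetonitrile is estimated as the one in the conductor-like model of acetonitrile less 0.7 kcal/mol; the margin on that is 0.5 kcal/mol, the farthest that the span runs from its median; such a margin leaves each model's own error aside; more than half of the median shift is margin here (0.5 kcal/mol of 0.7 kcal/mol): the direction carries to a further step, the size much less so. This step's barrier by the rule is 4.0 kcal/mol less 0.7 kcal/mol, which is 3.3 kcal/mol; computed in the SMD model of acetonitrile, the barrier is 3.5 kcal/mol, so that 0.2 kcal/mol lies between the two, inside the margin; with nothing taken off the gap would be 0.5 kcal/mol. On the same geometries the more reliable ωB97M-V/def2-TZVP puts this step's gas-phase barrier 7.3 kcal/mol higher than B3LYP-D3(BJ)/def2-SVP does.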